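Start with what sits on and next to the reacting atoms in the step as drawn, `CC(C)(C)OC[CH:3]=[O+:5][BH-:9](C)C>>CC(C)(C)OC[CH2:3][O:5][B:9](C)C`. C3 carries one hydrogen of its own and a methylene group, and that methylene group is joined to an ether oxygen, which carries a tert-butyl group. The step drawn here, read from left to right, is a hydride shift from boron to carbon in the Lewis adduct of a borane and a carbonyl compound.

The reactant is a single molecule, with a chain running from the tert-butyl group through the ether oxygen and the methylene group to C3. C3 is doubly bonded to O5, and O5 is singly bonded to B9. O5 carries a formal plus charge and B9 a formal minus charge, and the molecule as a whole is neutral. B9 holds four groups: two methyl groups, H9 and O5. Four atoms take part in the change: H9, B9, O5 and C3. In the reactant they are linked in that order, with H9 and C3 at the two ends of the chain.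

The change itself is short to tell. H9-C3 forms, B9-H9 breaks, and C3-O5 drops to a single bond. O5 stays attached to B9 on both sides of the arrow. In the product, `C[B:9](C)[O:5][CH2:3]COC(C)(C)C`, C3 bears two hydrogens, the methylene group and O5, while B9 bears two methyl groups and O5. Both formal charges are gone.

The geometries come from B3LYP-D3(BJ)/def2-SVP; the barriers, electronic energies in the gas phase, count from the reactant at its lowest located minimum. The barrier of this step: 12.6 kcal/mol at B3LYP/def2-SVP; 11.6 kcal/mol at B3LYP-D3(BJ)/def2-SVP; the move, -1.0 kcal/mol. That move has a median of -1.0 kcal/mol in its class (120 steps computed alike) and runs from -1.9 kcal/mol to -0.5 kcal/mol in eight of ten: this step lies inside that span. A next step of this class computed alike: its barrier at B3LYP/def2-SVP plus the class's median, give or take 0.9 kcal/mol, is what to expect at B3LYP-D3(BJ)/def2-SVP: it held in eight of ten or more of these steps. On this step itself 12.6 kcal/mol with the median added gives 11.6 kcal/mol, 0.0 kcal/mol from the 11.6 kcal/mol at B3LYP-D3(BJ)/def2-SVP: within that allowance; taken as it is, the barrier at B3LYP/def2-SVP misses that at B3LYP-D3(BJ)/def2-SVP by 1.0 kcal/mol; this step is one of the 120 steps counted.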